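`Cl[C:6](=[CH2:1])[CH:9]=[O:7].CCO[CH:8]=[CH2:3]>>CCO[C@@H:8]1[O:7][CH:9]=[C:6](Cl)[CH2:1][CH2:3]1`

`F[C:6](=[CH2:1])[CH:9]=[O:7].CCO[CH:8]=[CH2:3]>>CCO[C@H:8]1[O:7][CH:9]=[C:6](F)[CH2:1][CH2:3]1`

One class holds both reactions shown: taken from left to right as drawn, either one is a hetero-Diels-Alder reaction of a heterodiene with an alkene.

Both the chloro member and the fluoro member start from the same alkene, whose C3-C8 double bond carries an ethoxy group on C8. The other molecule on the left-hand side is in each case a small unsaturated aldehyde: a chain of four heavy atoms, C1, C6, C9 and O7, with double bonds at C1-C6 and C9-O7. On the right-hand side of each reaction stands one molecule, a six-membered ring of O7, C9, C6, C1, C3 and C8. Two bonds are new there: C1-C3 joins the two carbon ends, and O7-C8 joins the oxygen to the carbon bearing the ethoxy group. Three double bonds are gone: C1-C6 drops to a single bond, C9-O7 drops to a single bond, and C3-C8 drops to a single bond. C6-C9 rises to a double bond. The one group that is changed is the halogen on C6: chlorine in the chloro member, fluorine in the fluoro member. On the left-hand side it sits on C6, an atom of the C1-C6 double bond. On the right-hand side it sits on that same atom, now a ring carbon of the C6-C9 double bond, next to C1, where a new bond stands.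

Reaction energies are ranked with their signs, the more negative being the lower, and not ranked at 1.0 kcal/mol or less apart; only the level changes; the reaction energies stay electronic and in the gas phase; one definition serves both members: right-hand side less left-hand side, taken between the separate, relaxed molecules of the two sides; the structures of reactants and products were optimised once, at B3LYP-D3(BJ)/def2-SVP, and both levels use them.

At M06-2X/def2-TZVP the chloro member shows a reaction energy of -37.1 kcal/mol, the fluoro member one of -34.0 kcal/mol: the chloro member is lower in reaction energy by 3.1 kcal/mol.

The reaction energies at ωB97M-V/def2-TZVP are -36.5 kcal/mol (the chloro member) and -33.2 kcal/mol (the fluoro member): a difference of 3.3 kcal/mol, and the chloro member lies lower.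

The difference, the fluoro member's reaction energy less the chloro member's, is itself a reaction energy: that of a formal exchange, the fluoro member's reaction run forwards and the chloro member's run backwards.

Between M06-2X/def2-TZVP and ωB97M-V/def2-TZVP the shifts in reaction energy are +0.6 kcal/mol for the chloro member, +0.8 kcal/mol for the fluoro member; the difference between the two changes by 0.2 kcal/mol, from +3.1 kcal/mol to +3.3 kcal/mol.

The count for this class covers 112 pairs built from 141 reactions: this change of level shifts a reaction energy by 0.5 kcal/mol and the difference within a pair by 0.3 kcal/mol, median sizes; in eight pairs out of ten the difference changes by at most 0.5 kcal/mol; a lower member is named at M06-2X/def2-TZVP in 85 pairs; at ωB97M-V/def2-TZVP that member stays lower in 80, gives way in none, and the call is too close in 5; this pair is part of that count.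

If a further pair from the class is to be judged, take the difference at ωB97M-V/def2-TZVP to be its value at M06-2X/def2-TZVP: within 0.5 kcal/mol of that value eight times out of ten; the lower member stays the lower in 80 of 85 pairs that can be ranked; for a single reaction energy the median shift is 0.5 kcal/mol, above the difference's 0.3 kcal/mol yet under two times that; agreement between the two settings is counted; the accuracy of either level is a separate matter.

For this pair the rule is off by 0.2 kcal/mol, a miss within the 0.5 kcal/mol that covers eight pairs in ten; at M06-2X/def2-TZVP as at ωB97M-V/def2-TZVP, the lower reaction energy belongs to the chloro member.

How often such an estimate holds was counted on some computed cases of the class; for further cases it may hold less often.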